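A: The step as drawn is `c1[c:3](nc(cc1-c1onc(n1)-c1cc(c2c(C)nn(C)c2n1)C(C)C)OC)[Cl:6].c1cc[n-:9]c1>>c1(-c2onc(n2)-c2cc(C(C)C)c3c(n(nc3C)C)n2)cc(OC)n[c:3](c1)-[n:9]1cccc1.[Cl-:6]`. The forecaster's first thought was that chloride would be a good leaving group and that the ring would hold the extra charge only moderately.

B: What happens here is an attack by an anionic nucleophile on a halogen-bearing aromatic carbon. Which bonds change, and what surrounds them?

A: C3-N9 forms and C3-Cl6 breaks. C3 bears the chlorine Cl6 and stands beside a ring nitrogen. The pyrrolide brings N9, the atom with the formal negative charge.

B: Which atom was meant to help the substrate most?

A: The forecaster reasoned that the ring nitrogen beside C3 would be the main activator because it could take up negative charge directly.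

B: And the pyrrolide?

A: The forecaster judged the pyrrolide a weak nucleophile because its charge would be spread over its ring. Attack should cost part of that stabilisation. Ion-dipole contacts between the partners should also be partly given up. The forecaster concluded that both costs would show in the barrier.

B: What was pictured for the two changing bonds?

A: The forecaster pictured a fairly advanced approach of N9 because the nucleophile would be weak and the activation modest. C3-Cl6 should be stretched at the transition state as well.

B: Good. Now the calculation. On what footing do its energies stand?

A: Barriers count from the complex of both partners, in gas-phase electronic energy. The source of structures and energies is OrbMol v2, a neural network potential.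

B: How high is the step?

A: The step has a barrier that comes to 10.4 kcal/mol. The blind guess of 16.0 kcal/mol for the barrier proved 5.6 kcal/mol too high. The barrier starts from one conformer and arrangement of the partners, and a lower one is not ruled out.

B: And the energy of the whole step?

A: The step comes with a -37.9 kcal/mol reaction energy from start to end of the path, where the products stay together as one complex.

B: Now the new bond. Where is N9 at the transition state?

A: The optimised saddle point has C3-N9 at 2.11 Å at the saddle point. The guess of 1.85 Å for C3-N9 proved 0.26 Å too short. The product has C3-N9 measuring 1.40 Å in the path's last minimum.

B: How much bonding do the two changing bonds carry at the transition state?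

A: Charges and Wiberg bond orders come from GFN2-xTB. The computed structure shows C3-N9 with a bond order of 0.30 at the saddle and C3-Cl6 with a bond order of 0.93.

B: And the charge on the two partners?

A: The substrate has taken up electron density at the saddle point, and the pyrrolide has given up electron density at the transition state.

B: That leaves the length of the bond to the chlorine.

A: The reactant has C3-Cl6 measuring 1.75 Å in the path's first minimum, and the saddle point has C3-Cl6 measuring 1.77 Å in the transition state. The forecast of 2.10 Å for C3-Cl6 ended up 0.33 Å too long. The potential was built to copy ωB97M-V in def2-TZVPD. The energy of the saddle point was lowered by three tenths of a kcal/mol, a shift fitted to DFT on related steps.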